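`FC(F)[CH2:1][OH:9].C[CH:7]=[O:4]`

The alcohol carbon C1 carries the hydroxyl group, made up of O9 and H9, along with H1, and the carbon next to it carries two fluorines. In the other molecule, the carbonyl carbon C7 carries a methyl group and is double-bonded to O4. The step as drawn is `FC(F)[CH2:1][OH:9].C[CH:7]=[O:4]>>FC(F)[CH:1]=[O:9].C[CH2:7][OH:4]`. As drawn, from left to right, this step is an uncatalysed transfer of two hydrogens from an alcohol to a carbonyl group. H1-C1 and O9-H9 break, while H1-C7 and H9-O4 form. C1-O9 rises to a double bond, and C7-O4 drops to a single bond.

The forecaster reasoned that the two fluorines would pull electron density away from C1 and leave it a poorer hydride source. The forecaster argued that a carbonyl beside the difluoromethyl group would be destabilized relative to its alcohol. The methyl-bearing carbonyl was thought to be a normal one. Therefore the forecaster expected the exchange to cost energy. The forecaster assumed that breaking both bonds to hydrogen at once would be costly with no metal or acid to organize the transfer. The fluorine penalty and the uphill slope should push that cost up further.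

How high is the climb? Unless something else is named, an energy here is an electronic energy at ωB97M-V/def2-TZVP on geometries from B3LYP-D3(BJ)/def2-SVP in the gas phase, and a barrier is counted from the separated molecules. The saddle point stands at a barrier of 32.9 kcal/mol in electronic energy above the separated molecules at ωB97M-V/def2-TZVP//B3LYP-D3(BJ)/def2-SVP in the gas phase. The blind forecast of 45.0 kcal/mol for the barrier in electronic energy above the separated molecules at ωB97M-V/def2-TZVP//B3LYP-D3(BJ)/def2-SVP in the gas phase came out 12.1 kcal/mol too high.

That figure is only the first of several for the same saddle point. With the vibrations brought in, the first step along the way is a barrier of 30.3 kcal/mol in electronic energy with zero-point energy above the separated molecules at ωB97M-V/def2-TZVP//B3LYP-D3(BJ)/def2-SVP in the gas phase. Enthalpy puts the climb at a barrier of 29.5 kcal/mol in enthalpy above the separated molecules at ωB97M-V/def2-TZVP//B3LYP-D3(BJ)/def2-SVP in the gas phase. For free energy, the calculation arrives at a barrier of 42.1 kcal/mol in free energy (harmonic, 1 atm) above the separated molecules at ωB97M-V/def2-TZVP//B3LYP-D3(BJ)/def2-SVP in the gas phase. Treating the low modes separately gives a barrier of 42.8 kcal/mol in free energy (low modes after Grimme, 1 atm) above the separated molecules at ωB97M-V/def2-TZVP//B3LYP-D3(BJ)/def2-SVP in the gas phase.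

The standard state of a free energy for dissolved molecules is a fixed reference concentration of each species, whereas a gas is referred to a fixed pressure. On the concentration scale, the harmonic treatment gives a barrier of 40.2 kcal/mol in free energy (harmonic, 1 M) above the separated molecules at ωB97M-V/def2-TZVP//B3LYP-D3(BJ)/def2-SVP in the gas phase. The low-mode treatment on that scale gives a barrier of 40.9 kcal/mol in free energy (low modes after Grimme, 1 M) above the separated molecules at ωB97M-V/def2-TZVP//B3LYP-D3(BJ)/def2-SVP in the gas phase.

Next the structures stay fixed and only the method changes. Keeping the structures of the saddle point and of the minima on both sides as B3LYP-D3(BJ)/def2-SVP gave them, the barrier in electronic energy above the separated molecules in the gas phase is 23.6 kcal/mol at B3LYP-D3(BJ)/def2-SVP, 28.8 kcal/mol at B3LYP-D3(BJ)/def2-TZVP, 25.7 kcal/mol at PBE0-D3(BJ)/def2-TZVP and 32.9 kcal/mol at ωB97M-V/def2-TZVP. Taken one at a time, set against B3LYP-D3(BJ)/def2-SVP, B3LYP-D3(BJ)/def2-TZVP//B3LYP-D3(BJ)/def2-SVP raises the barrier, counted from the separated molecules, by 5.2 kcal/mol, both in electronic energy in the gas phase. In the same comparison, set against B3LYP-D3(BJ)/def2-SVP, PBE0-D3(BJ)/def2-TZVP//B3LYP-D3(BJ)/def2-SVP raises the barrier, counted from the separated molecules, by 2.1 kcal/mol, both in electronic energy in the gas phase.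

Where does the step lead? The path ends with a reaction energy of 14.3 kcal/mol in electronic energy between the minima at the two ends of the path at ωB97M-V/def2-TZVP//B3LYP-D3(BJ)/def2-SVP in the gas phase. The geometry's own method shows a reaction energy of 14.3 kcal/mol in electronic energy between the minima at the two ends of the path at B3LYP-D3(BJ)/def2-SVP in the gas phase. The two sides have a reaction energy of 9.1 kcal/mol in electronic energy between the separate, relaxed molecules of the two sides at ωB97M-V/def2-TZVP//B3LYP-D3(BJ)/def2-SVP in the gas phase. The blind forecast of 6.0 kcal/mol for the reaction energy in electronic energy between the separate, relaxed molecules of the two sides at ωB97M-V/def2-TZVP//B3LYP-D3(BJ)/def2-SVP in the gas phase came out 3.1 kcal/mol too low.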